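Notes to self, double hydrogen shift. Start at the reactant end, every bond still as drawn: `[H]/[N:3]=[CH:8]/C[CH:1](N)[NH2:4]`. C1 is the carbon that carries two amino groups and the hydrogen H1. One of those amino nitrogens is N4, and it holds H4. A methylene group links C1 to C8, and C8 is the carbon of the imine, doubly bonded to N3.

The product is `[H]/[N:4]=[C:1](\N)C[CH2:8][NH2:3]`. Reading one structure against the other gives the bookkeeping. H1 leaves C1 and ends on C8: C1-H1 breaks, C8-H1 forms. H4 leaves N4 and ends on N3: N4-H4 breaks, N3-H4 forms. C1-N4 rises to a double bond, and C8-N3 drops to a single bond. In short, the imine end is turned into an amine, and the diamino carbon becomes an amidine carbon. The whole reaction in one line: `[H]/[N:3]=[CH:8]/C[CH:1](N)[NH2:4]>>[H]/[N:4]=[C:1](\N)C[CH2:8][NH2:3]`.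

The reacting atoms are C1, H1, C8, N3, H4 and N4, and at the transition state they form a ring of six atoms. Note that the methylene bridge is no member of that ring; the two hydrogens are the links between the two ends.

Questions to carry along the path. Where does the transition state lie? How high is it? Do the two hydrogens travel at once, or one after the other? And within each transfer, where do the old and the new bond stand at a given point?

Conventions, so that I do not trip over them when I reread this: by bond order is meant the Wiberg bond order in the IAO basis, by charge the IAO charge. For the energies, what follows is electronic energy at B3LYP-D3(BJ)/def2-SVP in the gas phase wherever nothing else is named, with each barrier counted from the minimum at the reactant end of the path.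

Now the walk. At the opening of the stretch, look at the two distances across the ring, H1 to C8 and H4 to N3, and at the two old bonds that still hold the hydrogens: 3% into the stretch of the path in which the bonds change, the electronic energy at B3LYP-D3(BJ)/def2-SVP in the gas phase stands at 25.4 kcal/mol above the minimum at the reactant end of the path; C8-H1 is 1.96 Å long (bond order 0.04), N3-H4 is 1.88 Å long (0.08), C1-H1 is 1.16 Å long (0.85), N4-H4 is 1.02 Å long (0.84).

Next thing to locate is the top. In the calculation, the transition state comes at 40% of the stretch of the path in which the bonds change, and judged by how far the bond changes have come, the transition state is early. The climb to it comes out as a barrier of 52.1 kcal/mol in electronic energy above the minimum at the reactant end of the path at B3LYP-D3(BJ)/def2-SVP in the gas phase. A single-point energy on the same geometries gives a barrier of 59.6 kcal/mol in electronic energy above the minimum at the reactant end of the path at ωB97M-V/def2-TZVP//B3LYP-D3(BJ)/def2-SVP in the gas phase.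

Past the top, the thing to check is H4. Where does it sit between N4 and N3, and what is left of the contact between H1 and C1? Here is a point on the product side of the summit: 73% into the stretch of the path in which the bonds change, the electronic energy at B3LYP-D3(BJ)/def2-SVP in the gas phase stands at 31.5 kcal/mol above the minimum at the reactant end of the path; C8-H1 is 1.15 Å long (bond order 0.88), N3-H4 is 1.44 Å long (0.46), C1-H1 is 2.15 Å long (0.02), N4-H4 is 1.28 Å long (0.45).

That leaves the question of sequence between the carbon-bound hydrogen and the nitrogen-bound one. For the two breaking bonds, along the path C1-H1 changes before N4-H4. For the two forming bonds, along the path N3-H4 lags behind C8-H1. And for the pair of bonds that H4 itself takes part in, along the path N4-H4 and N3-H4 change together.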